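When `CC(C)=[S+][O-]` adds across `C#CC(F)(F)F`, which end of the alkyne ends up on the oxygen?

Let us begin with what the two paths share and then find where they part. Both start from the same two molecules, which in labelled form are `C[C:9](C)=[S+:1][O-:8]` and `FC(F)(F)[C:3]#[CH:6]`. In the sulfur compound, C9 carries two methyl groups and is double-bonded to S1, and S1 is bonded to O8. Sulfur bears the formal plus charge and oxygen the formal minus. C9, S1 and O8 thus make a chain of three atoms, and its two ends are C9 and O8. In the alkyne, C3 and C6 are joined by a triple bond. C3 carries the trifluoromethyl group and C6 carries a hydrogen. The two ends of the alkyne are different, and the fork comes from that.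

Each end of the chain has to find one end of the alkyne, and there are two ways to pair them. On the path named substituted carbon at oxygen, O8-C3 forms and C9-C6 forms: `C[C:9](C)=[S+:1][O-:8].FC(F)(F)[C:3]#[CH:6]>>C[C:9]1(C)[S:1][O:8][C:3](C(F)(F)F)=[CH:6]1`. On the path named substituted carbon at carbon, C9-C3 forms and O8-C6 forms: `C[C:9](C)=[S+:1][O-:8].FC(F)(F)[C:3]#[CH:6]>>C[C:9]1(C)[S:1][O:8][CH:6]=[C:3]1C(F)(F)F`. Each time two bonds form, and the product is a ring of five atoms: C9, S1, O8 and the two alkyne carbons. On both paths C9-S1 drops to a single bond, the triple bond between C3 and C6 becomes a double bond as drawn, and the formal charges are gone. What differs is where the trifluoromethyl group stands in the ring: next to O8 in `C[C:9]1(C)[CH:6]=[C:3](C(F)(F)F)[O:8][S:1]1`, and next to C9 in `CC1(C)SOC=C1C(F)(F)F`.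

That leaves two open questions. How high is the barrier on each path? And what tells the two transition states apart?

Before we read those structures, one convention: by bond order is meant the Wiberg bond order in the IAO basis, by charge the IAO charge, at B3LYP-D3(BJ)/def2-SVP. In each transition state the reacting atoms form a ring of five atoms, and the transition state is early in both paths.

Now for the heights. For the barriers, energies are given in electronic energy at ωB97M-V/def2-TZVP//B3LYP-D3(BJ)/def2-SVP in the gas phase, unless something else is named, and a barrier is counted from the separated molecules. Placing the two paths side by side, from the substituted carbon at oxygen path to the substituted carbon at carbon path the barrier in electronic energy above the separated molecules at ωB97M-V/def2-TZVP//B3LYP-D3(BJ)/def2-SVP in the gas phase goes down by 2.6 kcal/mol, from 21.4 kcal/mol to 18.8 kcal/mol. The substituted carbon at carbon path is favoured over the substituted carbon at oxygen path, of the paths computed.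

What tells the two transition states apart? Start with what they share: the two paths are about the same in the mean share of their change in bond order that the two forming bonds have made, the charge on C9, the charge on O8 and the synchronicity, all at the transition state. The contrast to look at lies on the two alkyne carbons. On the substituted carbon at oxygen path, C6 is the alkyne carbon bound for C9, and C3 is the one bound for O8. The calculation finds a charge of -0.22 e on C6 at the transition state of the substituted carbon at oxygen path and a charge of -0.02 e on C3. On the substituted carbon at carbon path the roles swap, with C3 bound for C9 and C6 bound for O8. Here the optimised structure has a charge of -0.20 e on C3 at the transition state of the substituted carbon at carbon path and a charge of -0.06 e on C6.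

And the two rings at the end of the paths? The reaction energy in electronic energy between the separate, relaxed molecules of the two sides at ωB97M-V/def2-TZVP//B3LYP-D3(BJ)/def2-SVP in the gas phase on the substituted carbon at carbon path, -55.3 kcal/mol, is lower than that on the substituted carbon at oxygen path, -52.3 kcal/mol.

One last comparison concerns the barriers again: the barrier in electronic energy above the separated molecules at B3LYP-D3(BJ)/def2-SVP in the gas phase on the substituted carbon at carbon path, 8.2 kcal/mol, is lower than that on the substituted carbon at oxygen path, 12.1 kcal/mol.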